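I start with what the forecaster could see. It could see two structures, the bonds that change, the level and the medium. It could not see a single energy, length or charge. The drawing is `COc1ccc([N:2]([SiH3:5])[C:6](C)=[O:8])cc1>>COc1ccc(/[N:2]=[C:6](\C)[O:8][SiH3:5])cc1`.

I read the left side first. N2 carries the silyl group, the aryl ring and C6. The methoxy group sits para to N2 on that ring. C6 carries a methyl group and a double bond to O8. Si5 carries three hydrogens.

Now the right side. Si5 sits on O8, and N2 and C6 are joined by a double bond. So Si5-O8 forms and Si5-N2 breaks. N2-C6 rises to a double bond, and C6-O8 drops to a single bond. N2 and O8 are both joined to C6, so Si5 moves between two atoms that share a neighbour. The aryl ring and the methoxy group stand unchanged on both sides. I commit to that reading.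

As drawn, from left to right, this step is a 1,3-shift of a silyl group from nitrogen to oxygen.

Next comes the forecaster's reasoning. It pictured silicon bonded at once to N2 and O8 in the transition state. It reasoned that silicon tolerates such a hypervalent arrangement well. Nitrogen and oxygen should already be held close by the amide skeleton, so the shift should need no large distortion. The main cost was thought to be the small ring and the partial loss of the silicon-nitrogen bond. The forecaster reasoned that the para-methoxyphenyl ring would keep lone-pair density on N2 as that bond loosens. A silyl group with only hydrogens should expand its coordination easily, and that should keep the barrier down. Reactant and product should lie close in energy, so the transition state should be neither strongly early nor late. The forecaster concluded that the transition state would be central. It guessed one value for the barrier and one distance for each of the two silicon bonds.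

I leave the drawing now and turn to the calculation. Does anything stand between the two ends? The path runs in one stage.

Energies come next, and I fix their terms. What follows is free energy (harmonic, 1 atm) at ωB97M-V/def2-TZVP on geometries from B3LYP-D3(BJ)/def2-SVP in the gas phase wherever nothing else is named, with each barrier counted from the reactant at its lowest located minimum.

For the whole step I take a 3.6 kcal/mol reaction energy in free energy (harmonic, 1 atm) between the separate, relaxed molecules of the two sides at ωB97M-V/def2-TZVP//B3LYP-D3(BJ)/def2-SVP in the gas phase. Now the climb. How high is it? The calculation gives a barrier in free energy (harmonic, 1 atm) above the reactant at its lowest located minimum at ωB97M-V/def2-TZVP//B3LYP-D3(BJ)/def2-SVP in the gas phase that comes to 12.6 kcal/mol. The blind forecast of 23.0 kcal/mol for the barrier in free energy (harmonic, 1 atm) above the reactant at its lowest located minimum at ωB97M-V/def2-TZVP//B3LYP-D3(BJ)/def2-SVP in the gas phase lies 10.4 kcal/mol over the calculated value.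

I move on to the geometry. Where does silicon stand between its two neighbours? I begin on nitrogen with Si5-N2 measuring 1.79 Å at the reactant end of the path. The optimised structure then has Si5-N2 measuring 2.03 Å at the transition state. The forecast of 2.05 Å for Si5-N2 is 0.02 Å longer than the calculated value and counts as a hit.

I go to the oxygen side. Here the optimised structure has Si5-O8 measuring 1.93 Å. The forecast of 1.98 Å for Si5-O8 is 0.05 Å longer than the calculated value and counts as a hit. The path ends with Si5-O8 measuring 1.72 Å at the product end of the path.

Lengths are one view of the bonds. Electron counts are another, and I fix their terms too. The bond orders are of Wiberg's kind, in the IAO basis and the charges are IAO charges, at B3LYP-D3(BJ)/def2-SVP.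

I take the two silicon bonds as a pair, which show an Si5-N2 bond order of 0.46 at the transition state and an Si5-O8 bond order of 0.45. The skeleton beneath them has an N2-C6 bond order of 1.49 and a C6-O8 bond order of 1.31.

Now the atoms, one at a time. On silicon I note a charge of 0.75 e on Si5 at the reactant end of the path and a charge of 0.78 e on Si5 at the transition state. On nitrogen I note a charge of -0.44 e on N2 at the reactant end of the path and a charge of -0.34 e on N2 at the transition state. On oxygen I note a charge of -0.47 e on O8 at the reactant end of the path and a charge of -0.52 e on O8 at the transition state.

How far have the two silicon bonds come? Si5-N2 stands at 46% of its change in bond order. Si5-O8 stands at 59% of its change in bond order. The two forming and breaking bonds have made 53% of their change in bond order on average.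

One question remains, the position of the transition state on the path. The blind forecast that the transition state would be central holds: this is a central transition state.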